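Student: How high is the barrier of this cycloaddition, and how does that number depend on the level at which it is evaluated?

Tutor: Let us begin with what the drawings show. One molecule is `Br[C:6]#[N+:7][O-:8]`, a chain of three reacting atoms: C6 carries a bromine atom, N7 bears the formal positive charge and O8 the formal negative one. The other is `C[C:2](C)=[CH:3]Cl`, an alkene in which C2 carries two methyl groups while C3 carries a chlorine atom and a hydrogen atom. In the product `C[C:2]1(C)[O:8][N:7]=[C:6](Br)[C@H:3]1Cl` the carbon end of the chain is joined to the chlorinated carbon, and the oxygen end to the carbon with the two methyl groups. Two bonds form: C6-C3 is a new bond, and O8-C2 is a new bond as well. The bond C6-N7, drawn triple at the start, is drawn double in the product, and C3-C2 drops to a single bond. The product as drawn holds a ring of five atoms, with bromine and chlorine on neighbouring carbons. At the saddle point the reacting atoms also form a ring of five atoms.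

Now the energies need a convention: the level is B3LYP-D3(BJ)/def2-SVP in the gas phase and the energies are given in electronic energy, unless something else is named; a barrier is counted from the separated molecules. The saddle point and the minima on both sides were optimised at that level, and every other level is a single point on those structures. So two questions are open. What does a change of basis set, with the same functional, do to the barrier? And what does a change of functional, with the same basis set, do to it?

Take the basis set to start with: in electronic energy in the gas phase, the change from B3LYP-D3(BJ)/def2-SVP to B3LYP-D3(BJ)/6-31G(d)//B3LYP-D3(BJ)/def2-SVP lowers the barrier, counted from the separated molecules, by 2.0 kcal/mol. Then the other functional: in electronic energy in the gas phase, the change from B3LYP-D3(BJ)/def2-SVP to PBE0-D3(BJ)/def2-SVP//B3LYP-D3(BJ)/def2-SVP raises the barrier, counted from the separated molecules, by 1.2 kcal/mol.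

With the shifts told, the barriers themselves can stand side by side in the same order of levels: on the geometries optimised at B3LYP-D3(BJ)/def2-SVP, the saddle point's and those of the minima on both sides, the barrier in electronic energy above the separated molecules in the gas phase comes to 7.0 kcal/mol at B3LYP-D3(BJ)/def2-SVP, 4.9 kcal/mol at B3LYP-D3(BJ)/6-31G(d) and 8.1 kcal/mol at PBE0-D3(BJ)/def2-SVP.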